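`COC(=O)[N:6]=[N+:9]=[N-:7].N#CC[CH:1]=[CH2:2]`

The azide `COC(=O)[N:6]=[N+:9]=[N-:7]` carries an ester group on N6, at one end of its chain of three nitrogens. N9 stands in the middle with a formal positive charge, and N7 at the other end bears a formal negative charge and no further group. This azide is the same in all four members. The alkene partner is a terminal one: C2 is a bare methylene end, and C1 bears one hydrogen and the group that varies. For the cyanomethyl member the whole change is drawn as `COC(=O)[N:6]=[N+:9]=[N-:7].N#CC[CH:1]=[CH2:2]>>COC(=O)[N:6]1[N:9]=[N:7][C@H:1](CC#N)[CH2:2]1`. Two bonds form in the same step, N6-C2 and N7-C1, and the reacting atoms form a ring of five atoms at the transition state. In the drawn product N6-N9 drops to a single bond, and C2-C1 drops to a single bond. The ester group ends up on the ring nitrogen N6, bonded to the methylene carbon C2, while the varied group stays on the ring carbon C1, bonded to N7.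

The members differ only in what stands on C1, directly beside the forming N7-C1 bond. In `[CH2:2]=[CH:1]CC#N` C1 carries a methylene that bears a cyano group, in `[CH2:2]=[CH:1]COC` such a methylene bears a methoxy group, and in `C=CC[CH:1]=[CH2:2]` it bears a vinyl group. These three form one group as drawn: a single saturated carbon separates C1 from the functional group. In `[CH2:2]=[CH:1]C1CCC1` C1 is bonded directly to a carbon of a four-membered ring, with no methylene link between them.

From these structures alone one could form an expectation for the barriers. The forecaster reasoned that the ester group on N6 would make the azide electron-poor and that the alkene would be the nucleophilic partner. The barrier should then fall as the alkene gains electron density at C1 and rise as the group on C1 pulls density away. The forecaster judged that the cyclobutyl group would donate to the alkene directly and would give the lowest barrier. The allyl member was expected to come second because its remote double bond would stay unconjugated with the reacting alkene. The oxygen of the methoxymethyl group should draw density inductively through the saturated carbon and should place that member third. The forecaster thought that the cyano group would be the strongest acceptor of the set and expected the highest barrier for the cyanomethyl member.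

For the energies that now enter, barriers are counted from the separated molecules; unless something else is named they are given in electronic energy, in the gas phase, at ωB97M-V/def2-TZVP//B3LYP-D3(BJ)/def2-SVP. On the sequence of barriers: the blind forecast that the barriers would rise in the order the cyclobutyl member, the allyl member, the methoxymethyl member and the cyanomethyl member stays open: the calculation does not settle it: in rising order of the barrier in electronic energy above the separated molecules at ωB97M-V/def2-TZVP//B3LYP-D3(BJ)/def2-SVP in the gas phase: the allyl member, 19.9 kcal/mol, and the cyanomethyl member, 20.3 kcal/mol, and the cyclobutyl member, 20.5 kcal/mol, and the methoxymethyl member, 20.5 kcal/mol, about the same. Across the members the calculation finds a range of 0.6 kcal/mol between the lowest and the highest value of the barrier in electronic energy above the separated molecules at ωB97M-V/def2-TZVP//B3LYP-D3(BJ)/def2-SVP in the gas phase in the series. The functional used for the geometries supplies a second set of barriers, with a range of 1.0 kcal/mol between the lowest and the highest value of the barrier in electronic energy above the separated molecules at B3LYP-D3(BJ)/def2-SVP in the gas phase in the series.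

Does the reaction energy vary from member to member as well? In rising order of the reaction energy in electronic energy between the separate, relaxed molecules of the two sides at ωB97M-V/def2-TZVP//B3LYP-D3(BJ)/def2-SVP in the gas phase: the methoxymethyl member, -33.1 kcal/mol, and the allyl member, -33.0 kcal/mol, and the cyclobutyl member, -33.0 kcal/mol, about the same; the cyanomethyl member, -31.0 kcal/mol.

The next question is how far the new bonds have come at the saddle point. The bond orders are of Wiberg's kind, in the IAO basis, at B3LYP-D3(BJ)/def2-SVP. The transition state is early in all four members. On average the two forming bonds stand at 35% of their change in bond order at the transition state of the cyanomethyl member, and on average the two forming bonds stand at 34% of their change in bond order at the transition state of the methoxymethyl member. For the remaining pair, on average the two forming bonds stand at 33% of their change in bond order at the transition state of the allyl member, and on average the two forming bonds stand at 34% of their change in bond order at the transition state of the cyclobutyl member.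

The optimised structures have an N7-C1 distance of 2.17 Å at the transition state of the cyanomethyl member and an N7-C1 distance of 2.15 Å at the transition state of the methoxymethyl member. The remaining pair shows an N7-C1 distance of 2.16 Å at the transition state of the allyl member and an N7-C1 distance of 2.16 Å at the transition state of the cyclobutyl member.

How evenly do the two new bonds grow? The calculation assigns a synchronicity of 0.98 at the transition state of the cyanomethyl member and a synchronicity of 0.94 at the transition state of the methoxymethyl member. The remaining pair has a synchronicity of 0.94 at the transition state of the allyl member and a synchronicity of 0.95 at the transition state of the cyclobutyl member.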